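A: In this step, which bonds are new, which bonds change, and what sits at the reacting atoms?

B: Look at the groups around the reacting atoms in `[cH:2]1[cH:11][cH:7][n:6][n:8][cH:3]1.O=C/[CH:5]=[CH:1]/C(F)(F)F>>O=C[C@@H:5]1[C@H:7]2[CH:11]=[CH:2][C@H:3]([N:8]=[N:6]2)[C@H:1]1C(F)(F)F`: C5 bears an aldehyde group and C1 a trifluoromethyl group, each beside one hydrogen, while C3 and C7 each carry one hydrogen and stand next to a ring nitrogen, N8 and N6 respectively. The step drawn here, read from left to right, is a Diels-Alder reaction of an azine with an alkene. The azine is a six-membered ring of four carbons and two adjacent nitrogens, and C3 and C7 are its two carbons bonded to nitrogen. The alkene is an open chain with C5-C1 as its double bond and its two groups drawn trans. The product is one bicyclic molecule with C3 and C7 as bridgeheads, linked by three bridges of two atoms each: N6-N8, C2-C11 and C1-C5. New on the product side are two carbon-carbon bonds, C7-C5 and C3-C1. No bond breaks. C5-C1 drops to a single bond. N6-N8 rises to a double bond, and C2-C11 rises to a double bond. The ring bonds C7-N6, N8-C3, C11-C7 and C2-C3 drop to single bonds.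

A reaction energy is the difference between the separate, relaxed molecules of the two sides; the comparison is of electronic energies in the gas phase; one set of geometries, optimised at B3LYP-D3(BJ)/def2-SVP, serves both levels. From B3LYP/def2-SVP to B3LYP-D3(BJ)/def2-SVP this step's reaction energy goes from 0.4 kcal/mol to -9.6 kcal/mol, a shift of -10.0 kcal/mol; the two levels give the reaction energy opposite signs. For this class (586 counted steps), the shift has a median of -10.4 kcal/mol, eight of ten from -12.3 kcal/mol to -8.6 kcal/mol; this step is among those counted and lies inside that span. For a further step in this class, its reaction energy at B3LYP/def2-SVP less 10.4 kcal/mol stands for the one at B3LYP-D3(BJ)/def2-SVP, give or take 1.9 kcal/mol (how far that span reaches from its median); it is the shift's spread that the margin measures: how near either level comes to the true value is another matter. Applied to this step, the rule turns 0.4 kcal/mol into -10.0 kcal/mol (less 10.4 kcal/mol); at B3LYP-D3(BJ)/def2-SVP the calculation gives -9.6 kcal/mol, 0.4 kcal/mol away, inside the margin.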